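What has to be made here? In `Br[C:1]#[N+:3][O-:2].O=S(=O)(c1ccc(Cl)cc1)[C:5]#[N:4]>>O=S(=O)(c1ccc(Cl)cc1)[c:5]1[o:2][n:3][c:1](Br)[n:4]1`, C1-N4 and O2-C5 are the two bonds that form. What has to break? As drawn, no bond breaks outright: C1-N3 and N4-C5 stand as triple bonds on the left and as ring bonds on the right. C1 carries the bromine, C5 carries the sulfonyl group, N3 bears the formal plus charge and O2 the formal minus charge. The step drawn here, read from left to right, is a 1,3-dipolar cycloaddition of a nitrile oxide to a cyano group.

At the saddle point the reacting atoms form a ring of five atoms. That saddle point and the minima on both sides were optimised at B3LYP-D3(BJ)/def2-SVP; each other level in this account is a single point on those geometries. Two things are open. How high is the barrier at each level? And how far does each value stand from that of the geometry's own level?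

To begin with a number, here the level is B3LYP-D3(BJ)/def2-SVP in the gas phase, energies are told in electronic energy and a barrier is measured from the separated molecules, save where something else is named. The saddle point then stands at a barrier of 5.1 kcal/mol above the separated molecules, in electronic energy at B3LYP-D3(BJ)/def2-SVP in the gas phase. What do the single points return? The first of them comes to a barrier of 11.0 kcal/mol above the separated molecules, in electronic energy at B3LYP/def2-SVP//B3LYP-D3(BJ)/def2-SVP in the gas phase. A second basis set, under the same name of functional, brings a barrier of 8.9 kcal/mol above the separated molecules, in electronic energy at B3LYP/6-31G(d)//B3LYP-D3(BJ)/def2-SVP in the gas phase. Another functional, on the basis set of the geometry, gives a barrier of 5.7 kcal/mol above the separated molecules, in electronic energy at PBE0-D3(BJ)/def2-SVP//B3LYP-D3(BJ)/def2-SVP in the gas phase. Its partner on the second basis set of that family reaches a barrier of 7.8 kcal/mol above the separated molecules, in electronic energy at PBE0-D3(BJ)/def2-TZVP//B3LYP-D3(BJ)/def2-SVP in the gas phase. The remaining level returns a barrier of 12.7 kcal/mol above the separated molecules, in electronic energy at ωB97X-D/def2-TZVP//B3LYP-D3(BJ)/def2-SVP in the gas phase.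

What separates the two sides of the step? The geometry's own level has a reaction energy of -61.8 kcal/mol between the separate, relaxed molecules of the two sides, in electronic energy at B3LYP-D3(BJ)/def2-SVP in the gas phase. The single points, in the same order, start with a reaction energy of -56.8 kcal/mol between the separate, relaxed molecules of the two sides, in electronic energy at B3LYP/def2-SVP//B3LYP-D3(BJ)/def2-SVP in the gas phase. Next stands a reaction energy of -61.6 kcal/mol between the separate, relaxed molecules of the two sides, in electronic energy at B3LYP/6-31G(d)//B3LYP-D3(BJ)/def2-SVP in the gas phase. The calculation then has a reaction energy of -69.6 kcal/mol between the separate, relaxed molecules of the two sides, in electronic energy at PBE0-D3(BJ)/def2-SVP//B3LYP-D3(BJ)/def2-SVP in the gas phase. After that comes a reaction energy of -66.9 kcal/mol between the separate, relaxed molecules of the two sides, in electronic energy at PBE0-D3(BJ)/def2-TZVP//B3LYP-D3(BJ)/def2-SVP in the gas phase. The series closes with a reaction energy of -62.7 kcal/mol between the separate, relaxed molecules of the two sides, in electronic energy at ωB97X-D/def2-TZVP//B3LYP-D3(BJ)/def2-SVP in the gas phase.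

Each barrier now has to be held against the geometry's own value, one level at a time. Taking the levels in the same order, in electronic energy in the gas phase, the change from B3LYP-D3(BJ)/def2-SVP to B3LYP/def2-SVP//B3LYP-D3(BJ)/def2-SVP raises the barrier, counted from the separated molecules, by 5.9 kcal/mol. With the second basis set, in electronic energy in the gas phase, the change from B3LYP-D3(BJ)/def2-SVP to B3LYP/6-31G(d)//B3LYP-D3(BJ)/def2-SVP raises the barrier, counted from the separated molecules, by 3.8 kcal/mol (this shift includes the effect of dropping the dispersion correction). What of the next functional? On the basis set of the geometry, in electronic energy in the gas phase, the change from B3LYP-D3(BJ)/def2-SVP to PBE0-D3(BJ)/def2-SVP//B3LYP-D3(BJ)/def2-SVP moves the barrier, counted from the separated molecules, by 0.6 kcal/mol: the two values count as about the same. On the other basis set, in electronic energy in the gas phase, the change from B3LYP-D3(BJ)/def2-SVP to PBE0-D3(BJ)/def2-TZVP//B3LYP-D3(BJ)/def2-SVP raises the barrier, counted from the separated molecules, by 2.7 kcal/mol. One level remains, and for it, in electronic energy in the gas phase, the change from B3LYP-D3(BJ)/def2-SVP to ωB97X-D/def2-TZVP//B3LYP-D3(BJ)/def2-SVP raises the barrier, counted from the separated molecules, by 7.6 kcal/mol.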